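Which number is "the barrier" of this step, when one saddle point can be quoted in several ways?

Let us begin with the drawing and work patiently from there: `Clc1ccccc1[N+:9]#[C-:1].CO[c:7]1[n:5][n:8][c:11](OC)[n:4][n:10]1>>CO[C@@:7]12[C:1](=[N:9]c3ccccc3Cl)[C@@:11](OC)([N:8]=[N:5]1)[N:4]=[N:10]2`. C1 is the end atom of the isocyanide. It is joined to N9 alone, and N9 carries a benzene ring with a chlorine on the carbon next to the point of attachment. In the other partner, C7 and C11 each bear a methoxy group. C7 sits between N5 and N10, and C11 sits between N8 and N4. In the product, C1 is bonded to both C7 and C11, so two bonds form, C1-C7 and C1-C11, and one carbon bridges the ring. N8-N5 and N10-N4 are drawn double there, and so is C1-N9.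

The step drawn here, read from left to right, is a [4+1] cycloaddition of an isocyanide to a 1,2,4,5-tetrazine.

That leaves three questions open. How high is the climb to the saddle point? From which starting point is it counted? And how far does the number move when the level of theory changes on the same geometries?

In this answer, energies are given in electronic energy at ωB97M-V/def2-TZVP//B3LYP-D3(BJ)/def2-SVP in the gas phase and a barrier is counted from the separated molecules, unless something else is named. For the step as drawn, the calculation finds a barrier of 20.6 kcal/mol at ωB97M-V/def2-TZVP//B3LYP-D3(BJ)/def2-SVP in the gas phase, in electronic energy, above the separated molecules.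

Now the starting point. The separated molecules are one zero, and the complex of the two partners, the minimum at the reactant end of the path, is another. The same saddle point then shows a barrier of 27.6 kcal/mol at ωB97M-V/def2-TZVP//B3LYP-D3(BJ)/def2-SVP in the gas phase, in electronic energy, above the complex of the two partners.

The distance between the two zeros can also be stated at the level on which the geometries were optimised. Counted from the complex of the two partners the barrier in electronic energy at B3LYP-D3(BJ)/def2-SVP in the gas phase is 10.5 kcal/mol higher than counted from the separated molecules. One caution: in a basis of this size each partner borrows the other's basis functions once the two are close, which lowers the complex and the transition state by a few kcal/mol against the separated molecules (basis-set superposition).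

Next comes the level of theory. Keep every geometry fixed and change only the method that supplies the energy. On the geometries optimised at B3LYP-D3(BJ)/def2-SVP, the saddle point's and those of the minima on both sides, the barrier in electronic energy above the separated molecules in the gas phase comes to 16.2 kcal/mol at B3LYP-D3(BJ)/def2-SVP, 23.0 kcal/mol at B3LYP/6-31G(d), 19.1 kcal/mol at M06-2X/6-311+G(d,p), 22.3 kcal/mol at ωB97X-D/def2-TZVP and 20.6 kcal/mol at ωB97M-V/def2-TZVP.

What do the shifts come to? With B3LYP-D3(BJ)/def2-SVP as the reference, B3LYP/6-31G(d)//B3LYP-D3(BJ)/def2-SVP gives a barrier, counted from the separated molecules, that is 6.8 kcal/mol higher, in electronic energy in the gas phase. Likewise, with B3LYP-D3(BJ)/def2-SVP as the reference, M06-2X/6-311+G(d,p)//B3LYP-D3(BJ)/def2-SVP gives a barrier, counted from the separated molecules, that is 2.9 kcal/mol higher, in electronic energy in the gas phase. And with B3LYP-D3(BJ)/def2-SVP as the reference, ωB97X-D/def2-TZVP//B3LYP-D3(BJ)/def2-SVP gives a barrier, counted from the separated molecules, that is 6.1 kcal/mol higher, in electronic energy in the gas phase.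

Where does the step lead? The path ends with a reaction energy of 8.3 kcal/mol at ωB97M-V/def2-TZVP//B3LYP-D3(BJ)/def2-SVP in the gas phase, in electronic energy, between the minima at the two ends of the path. The same path shows a reaction energy of 13.8 kcal/mol at B3LYP-D3(BJ)/def2-SVP in the gas phase, in electronic energy, between the minima at the two ends of the path.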